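`Fc1cccc([N:7]=[N+:4]=[N-:2])c1.C[C:5](C)=[CH2:8]>>C[C:5]1(C)[N:2]=[N:4][N:7](c2cccc(F)c2)[CH2:8]1`

`C[N:7]=[N+:4]=[N-:2].C[C:5](C)=[CH2:8]>>C[N:7]1[N:4]=[N:2][C:5](C)(C)[CH2:8]1`

Each of the two reactions drawn here, read from left to right, is a 1,3-dipolar cycloaddition of an azide to an alkene.

Same in both: the alkene and the three-nitrogen chain of the azide. The alkene is isobutene, with C5 carrying two methyl groups and double-bonded to the methylene end, C8. The azide chain runs N7, N4, N2: N4 is drawn with a formal plus charge and N2, the terminal nitrogen, with a formal minus. Two bonds form, N7-C8 and N2-C5, so each end of the chain joins one end of the alkene. As drawn, no bond breaks outright. C8-C5 drops to a single bond, and N7-N4 drops to a single bond. Now the one change. In the 3-fluorophenyl member, N7 carries a benzene ring through a ring carbon, with the fluorine meta to that carbon. In the methyl member, N7 carries a methyl group. Either way the varied group sits directly on N7, an atom that gains a bond. Each member gives a triazoline, a five-membered ring running N7, N4, N2, C5, C8, with a double bond between N4 and N2. C5 keeps its two methyl groups, C8 is a ring methylene, and N7 keeps its group.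

At 1.0 kcal/mol or less a gap counts as too close to call; the kind of energy and the medium stay the same throughout: electronic energy, in the gas phase; either member's barrier starts from the separated molecules; both levels are asked on one set of geometries, optimised at B3LYP-D3(BJ)/def2-SVP.

The barriers at B3LYP-D3(BJ)/def2-SVP are 14.8 kcal/mol for the 3-fluorophenyl member and 15.7 kcal/mol for the methyl member; with 0.9 kcal/mol between the two, the barriers are too close to call.

For the 3-fluorophenyl member the barrier at B3LYP-D3(BJ)/def2-TZVP is 18.5 kcal/mol, for the methyl member it is 19.7 kcal/mol: the 3-fluorophenyl member has the lower one, by 1.2 kcal/mol.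

From B3LYP-D3(BJ)/def2-SVP to B3LYP-D3(BJ)/def2-TZVP the 3-fluorophenyl member's barrier moves by +3.7 kcal/mol and the methyl member's by +4.0 kcal/mol; with its sign, as the methyl member's barrier less the 3-fluorophenyl member's, the gap reads +0.9 kcal/mol and then +1.2 kcal/mol: a move of 0.3 kcal/mol.

Among 490 counted pairs that 505 reactions of the class form, 4.1 kcal/mol is the median size of a barrier's move and 0.5 kcal/mol that of a gap's; eight of ten gaps move by 1.0 kcal/mol or less; the order that is called at B3LYP-D3(BJ)/def2-SVP, in 278 pairs, stands at B3LYP-D3(BJ)/def2-TZVP in 234, is turned round in none and is too close to call in 44; this pair is among those counted.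

For a further pair of this class, the gap at B3LYP-D3(BJ)/def2-SVP carries over to B3LYP-D3(BJ)/def2-TZVP as it is, within 1.0 kcal/mol in eight cases of ten; a single barrier is another matter: its median move, 4.1 kcal/mol, is at least twice the gap's, 0.5 kcal/mol; what is counted is how the change of level carries through a pair, not the error of either level.

For this pair the gap's move is 0.3 kcal/mol: within the 1.0 kcal/mol of eight in ten; and an order that cannot be called at B3LYP-D3(BJ)/def2-SVP is called at B3LYP-D3(BJ)/def2-TZVP: the lower barrier is the 3-fluorophenyl member's.

How often such an estimate holds was counted on some computed cases of the class; for further cases it may hold less often.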